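How far along its path does the saddle point of this step lie, and where does that stand among the steps of its class: `CC(=O)[N-:8][N+:2](C)=[CH2:3].C/[CH:6]=[CH:4]/C=O>>CC(=O)[N:8]1[N:2](C)[CH2:3][C@@H:4](C=O)[C@@H:6]1C`?

Let us take it bond by bond. Two bonds have to be made, C3-C4 and N8-C6, and no bond breaks outright. C3-N2 drops to a single bond, and C4-C6 drops to a single bond. Those four bonds are the whole change, and everything else in the drawing comes through untouched.

The step drawn here, read from left to right, is a 1,3-dipolar cycloaddition of an azomethine imine to an alkene.

Now look at each partner in turn. The azomethine imine is `CC(=O)[N-:8][N+:2](C)=[CH2:3]`. Read it from the left: an acetyl group sits on N8, which carries the formal negative charge. N8 is bonded to N2, which carries the formal positive charge and a methyl group. N2 is doubly bonded to C3, a methylene end with two hydrogens. In the chain N8, N2, C3, the two outer atoms take up the new bonds, and N2 in the middle takes up none.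

The alkene is `C/[CH:6]=[CH:4]/C=O`. Its double bond joins C6 and C4, and the drawing places the two substituents trans across it. C6 bears a methyl group and one hydrogen. C4 bears a formyl group and one hydrogen. The pairing is therefore this: the methylene end C3 meets C4, the carbon with the formyl group, and N8, the nitrogen with the acetyl group, meets C6, the carbon with the methyl group.

The product is `CC(=O)[N:8]1[N:2](C)[CH2:3][C@@H:4](C=O)[C@@H:6]1C`. It holds a five-membered ring of two nitrogens and three carbons. Walk around it: N8, N2, C3, C4, C6, and back to N8. The two nitrogens stay bonded to each other, and the formal charges are gone. N8 keeps its acetyl group and N2 its methyl group. C3 is now a ring methylene, while C4 with its formyl group and C6 with its methyl group are both stereocentres as drawn.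

The path in question runs through a transition state of exo shape, with the formyl group s-trans to the C4-C6 double bond, and the two new bonds are what we follow along it.

Counted from the complex of the two partners, the energies are electronic, at B3LYP-D3(BJ)/def2-SVP in the gas phase; how far a bond has come is measured by the share made of its change in Wiberg bond order from end to end of the path. 11.1 kcal/mol is the barrier, -29.8 kcal/mol the reaction energy. At the saddle point C3-C4 measures 2.33 Å (bond order 0.28) and N8-C6 measures 2.14 Å (bond order 0.35). 33%: so far, on the mean, the two forming bonds have come at the saddle point; over 120 steps of the class, computed alike, the median is 31%, and the middle eight tenths run from 27% to 34%: this step lies at the upper edge of that span, within a point of its end. Up to a reaction energy of -37.5 kcal/mol, their median, these steps make up the more downhill half, with saddle points at a median of 31%; the other half at 32%: within a point of each other: in this class the two halves do not part; this step is of the less downhill half. Beside two other classes computed alike, from the most downhill on, each with its median reaction energy and the median of how far the bonds have come at its saddle points: this step's own class, 120 steps: -37.5 kcal/mol, 31%; 174 steps of the kind a 6 pi electrocyclic ring closure: -22.7 kcal/mol, 40%; 90 steps of the kind a retro-Diels-Alder loss of an alkyne from a 7-oxanorbornadiene to a furan: +11.2 kcal/mol, 60%. Within 4 points of the median of this step's class: there lie eight of ten or more of its steps, and so much a next step of the class has to allow for.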